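Question: for the cleavage of the oxetane `C[C@H]1OCC1(C)C` into `CC=O` and `C=C(C)C`, what does the barrier come to at each of the levels applied to the optimised geometries?

Answer. Start from the labelled reactant, `C[C:6]1(C)[CH2:8][O:7][C@@H:5]1C`. It holds a ring made of C5, C6, C8 and O7. C5 carries one methyl group and one hydrogen and is bonded to O7. C6 carries two methyl groups and sits between C5 and C8. C8 is a methylene carbon bonded to O7 and C6. The whole change is `C[C:6]1(C)[CH2:8][O:7][C@@H:5]1C>>C[CH:5]=[O:7].C[C:6](C)=[CH2:8]`.

The products show what has to happen. The bond C5-C6 breaks, and the bond O7-C8 breaks. These two bonds lie opposite each other in the ring, so the molecule comes apart into two fragments. C5-O7 rises to a double bond, which leaves the aldehyde with its methyl group on C5. C8-C6 rises to a double bond, which leaves the alkene with both methyl groups on C6 and a methylene end at C8. At the saddle point the reacting atoms form a ring of four atoms.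

Three questions are open. How high is the saddle point above the oxetane? How do the two ends of the path compare in energy? How much does the answer depend on the level named with it?

A convention comes before any energy: energies are given in electronic energy at B3LYP-D3(BJ)/def2-SVP in the gas phase, unless something else is named, and a barrier is counted from the minimum at the reactant end of the path. The saddle point and the minima on both sides were optimised at the level of that convention, and every other level below is a single point on those structures.

At the geometry's own level the calculation finds a 64.4 kcal/mol barrier in electronic energy above the minimum at the reactant end of the path at B3LYP-D3(BJ)/def2-SVP in the gas phase. The two ends of the path are separated by a 0.9 kcal/mol reaction energy in electronic energy between the minima at the two ends of the path at B3LYP-D3(BJ)/def2-SVP in the gas phase.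

Take next the level with the same basis set. It yields a 64.8 kcal/mol barrier in electronic energy above the minimum at the reactant end of the path at B3LYP/def2-SVP//B3LYP-D3(BJ)/def2-SVP in the gas phase. Against the starting level, going from B3LYP-D3(BJ)/def2-SVP to B3LYP/def2-SVP//B3LYP-D3(BJ)/def2-SVP, in electronic energy in the gas phase, moves the barrier, counted from the minimum at the reactant end of the path, by 0.4 kcal/mol, which counts as about the same. The accompanying value for the whole step is a -0.6 kcal/mol reaction energy in electronic energy between the minima at the two ends of the path at B3LYP/def2-SVP//B3LYP-D3(BJ)/def2-SVP in the gas phase.

Two levels with the other basis set remain. One of them returns a 67.8 kcal/mol barrier in electronic energy above the minimum at the reactant end of the path at M06-2X/def2-TZVP//B3LYP-D3(BJ)/def2-SVP in the gas phase, and going from B3LYP-D3(BJ)/def2-SVP to M06-2X/def2-TZVP//B3LYP-D3(BJ)/def2-SVP, in electronic energy in the gas phase, raises the barrier, counted from the minimum at the reactant end of the path, by 3.4 kcal/mol. For the step as a whole it has a 2.7 kcal/mol reaction energy in electronic energy between the minima at the two ends of the path at M06-2X/def2-TZVP//B3LYP-D3(BJ)/def2-SVP in the gas phase.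

The remaining level comes out with a 66.8 kcal/mol barrier in electronic energy above the minimum at the reactant end of the path at ωB97M-V/def2-TZVP//B3LYP-D3(BJ)/def2-SVP in the gas phase. Beside it stands a 3.1 kcal/mol reaction energy in electronic energy between the minima at the two ends of the path at ωB97M-V/def2-TZVP//B3LYP-D3(BJ)/def2-SVP in the gas phase. As for the difference from the geometry's own level, going from B3LYP-D3(BJ)/def2-SVP to ωB97M-V/def2-TZVP//B3LYP-D3(BJ)/def2-SVP, in electronic energy in the gas phase, raises the barrier, counted from the minimum at the reactant end of the path, by 2.5 kcal/mol.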